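Start at the reactant end of the path, where nothing has changed yet and every bond stands as on the left of this reaction: `F[C@@H:9]1[CH:5]=[CH:7][CH:6]=[CH:1]1>>F[C:9]1=[CH:5][CH:7]=[CH:6][CH2:1]1`. The step drawn here, read from left to right, is a [1,5]-sigmatropic hydrogen shift.

Left side, for later me: a fluorocyclopentadiene. Five carbons make one ring, in the order C9, C5, C7, C6, C1, and C1 is bonded back to C9. C9 is the one saturated ring carbon, and it carries the fluorine and H9. The other four ring carbons each carry one hydrogen and form the diene: a double bond between C5 and C7, a double bond between C6 and C1, and the single bond C7-C6 joining them.

Right side: again a fluorocyclopentadiene, an isomer of the left-hand molecule, with the same ring and the fluorine still on C9. The former H9 now sits on C1, which has become the saturated ring carbon, a methylene with two hydrogens. C9 has no hydrogen left and belongs to the diene, with the fluorine on a doubly bonded carbon.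

Now the bonds, one at a time. H9-C1 forms and H9-C9 breaks, and those are the only two bonds that appear or vanish in the drawing. C1 and C9 are neighbours in the ring, so H9 travels between two directly bonded atoms. The rest is a shift of the double bonds around the ring. C9-C5 rises to a double bond. C7-C6 rises to a double bond. C5-C7 drops to a single bond. C6-C1 drops to a single bond.

What sits at the reacting atoms? The carbon giving up H9, C9, bears the fluorine, the one substituent on the ring. The carbon taking up H9, C1, bears one hydrogen of its own and has C6 and C9 as ring neighbours. C5, the other ring neighbour of C9, bears one hydrogen, and so do C7 and C6. Nothing but hydrogen and that fluorine is attached anywhere on the ring.

Energies are electronic, at B3LYP-D3(BJ)/def2-SVP in the gas phase, counted from the minimum at the reactant end of the path; how far a bond has come means the share made of its change in Wiberg bond order between the path's two ends. This step's barrier is 25.5 kcal/mol and its reaction energy -7.0 kcal/mol. The saddle point in numbers: H9-C1 1.35 Å (bond order 0.41) and H9-C9 1.31 Å (bond order 0.45). The 508 steps of its class, computed alike, have a median of 49% for how far the two forming and breaking bonds have come at the saddle point, and eight of ten lie between 47% and 51%; here it is 47% on the mean: this step lies at the lower edge of that span, within a point of its end. Cut in two at their median reaction energy, -3.4 kcal/mol, these steps stand so: the half with the lower reaction energies has its saddle points at a median of 49%, the other half at 50%: within a point of each other: in this class the two halves do not part; this step is of the half with the lower reaction energies. Three classes computed alike, in the order of their median reaction energies, each with that median and with the median of how far the bonds have come at its saddle points: an addition of a singlet carbene to an alkyne (a cyclopropene forms), 45 steps: -66.8 kcal/mol, 26%; a [2+2] cycloaddition of two ketenes to a cyclobutane-1,3-dione, 68 steps: -27.8 kcal/mol, 39%; this step's class, 508 steps: -3.4 kcal/mol, 49%. Within 2 points of the median of this step's class: there lie eight of ten or more of its steps, and so much a next step of the class has to allow for.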